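What is the barrier of the step `FC(F)(F)[C:6]#[N+:1][S-:8].c1coc([CH:7]=[O:3])n1>>FC(F)(F)[C:6]1=[N:1][S:8][O:3][C@H:7]1c1ncco1`, given that one saddle point can be quoted as several different numbers?

Two bonds form, C6-C7 and S8-O3. C7-O3 drops to a single bond, and C6-N1, drawn triple in the reactant, stands double in the product. The product is drawn with a five-membered ring that carries the trifluoromethyl group on one of its carbon atoms.

As drawn, from left to right, this step is a 1,3-dipolar cycloaddition of a nitrile sulfide to a carbonyl group. This way round is one of two ways in which these two partners could add; calculation alone does not settle which way such partners take in an experiment.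

Three questions are open. How high does the saddle point stand above the two molecules? Where does it stand in each kind of energy? And where does it stand when the count begins at the complex of the two partners?

For the numbers, the level is ωB97M-V/def2-TZVP//B3LYP-D3(BJ)/def2-SVP in the gas phase, the energies are given in electronic energy and a barrier is counted from the separated molecules, unless something else is named. The answer to quote in this convention is a barrier of 12.1 kcal/mol above the separated molecules, in electronic energy at ωB97M-V/def2-TZVP//B3LYP-D3(BJ)/def2-SVP in the gas phase.

Adding zero-point energy brings a barrier of 12.9 kcal/mol above the separated molecules, in electronic energy with zero-point energy at ωB97M-V/def2-TZVP//B3LYP-D3(BJ)/def2-SVP in the gas phase. The next kind of energy, enthalpy, brings a barrier of 12.3 kcal/mol above the separated molecules, in enthalpy at ωB97M-V/def2-TZVP//B3LYP-D3(BJ)/def2-SVP in the gas phase. Harmonic free energy then stands at a barrier of 26.1 kcal/mol above the separated molecules, in free energy (harmonic, 1 atm) at ωB97M-V/def2-TZVP//B3LYP-D3(BJ)/def2-SVP in the gas phase.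

The treatment of low modes after Grimme gives each vibration an entropy between that of a harmonic oscillator and that of a free rotor, closer to the rotor the softer the vibration, while zero-point energy and enthalpy stay harmonic. With this treatment the count comes to a barrier of 26.5 kcal/mol above the separated molecules, in free energy (low modes after Grimme, 1 atm) at ωB97M-V/def2-TZVP//B3LYP-D3(BJ)/def2-SVP in the gas phase.

The standard state is the remaining choice. For the harmonic modes its change brings a barrier of 24.2 kcal/mol above the separated molecules, in free energy (harmonic, 1 M) at ωB97M-V/def2-TZVP//B3LYP-D3(BJ)/def2-SVP in the gas phase. For the low modes after Grimme it brings a barrier of 24.6 kcal/mol above the separated molecules, in free energy (low modes after Grimme, 1 M) at ωB97M-V/def2-TZVP//B3LYP-D3(BJ)/def2-SVP in the gas phase.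

Now the starting point moves to the complex. The electronic count from there comes to a barrier of 18.7 kcal/mol above the complex of the two partners, in electronic energy at ωB97M-V/def2-TZVP//B3LYP-D3(BJ)/def2-SVP in the gas phase. The free-energy count from the same complex comes to a barrier of 20.1 kcal/mol above the complex of the two partners, in free energy (low modes after Grimme, 1 M) at ωB97M-V/def2-TZVP//B3LYP-D3(BJ)/def2-SVP in the gas phase.

How far apart do the two zeros lie? Counted from the complex of the two partners the barrier in electronic energy at B3LYP-D3(BJ)/def2-SVP in the gas phase is 8.4 kcal/mol higher than counted from the separated molecules. One caution: in a basis of this size each partner borrows the other's basis functions once the two are close, which lowers the complex and the transition state by a few kcal/mol against the separated molecules (basis-set superposition).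

Where does the step lead? The path has a reaction energy that comes to -13.3 kcal/mol between the minima at the two ends of the path, in electronic energy at B3LYP-D3(BJ)/def2-SVP in the gas phase. The path shows a reaction energy that comes to -28.3 kcal/mol between the minima at the two ends of the path, in electronic energy at ωB97M-V/def2-TZVP//B3LYP-D3(BJ)/def2-SVP in the gas phase.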